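Student: How high is the barrier when the imidoyl carbon moves from carbon to oxygen in this amide, and how close would a guess from the drawing alone come?

Let us begin with what the forecaster could see. It had the two drawn structures, the reactant `[H]/N=[C:6](\C)[C:1](=C)[C:5](N)=[O:9]` and the product `[H]/N=[C:6](\C)[O:9][C:5](N)=[C:1]=C`, the list of bonds that change, and the method that was going to be used. It had no energy, no length and no bond order. From the drawing anyone can read the following. C6 carries the imine nitrogen and a methyl group. C1 is joined to C6, to a terminal methylene group and to C5. C5 is the amide carbon, bearing the amino group and O9. In the step, C6-O9 forms and C1-C6 breaks. The atoms C6, C1, C5 and O9 therefore close a ring of four atoms at the transition state.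

Now the reasoning. The forecaster reasoned that a shift through four centres should be costly, since the migrating carbon would have to bridge two atoms at once with poorly aligned orbitals. It reasoned that the imine nitrogen could support positive character on C6 as the carbon-carbon bond opens, and that this would pull the cost down. It thought that the amino group on C5 would make O9 a readier attacker on C6. Against these helps, the forecaster expected a price for squeezing the angle at C5 so that O9 could reach C6. On the geometry, the forecaster assumed that the two ends of the path would lie close in energy, and that the transition state should therefore be roughly symmetric. It expected the new carbon-oxygen contact to be the shorter of the two distances, since to the forecaster such bonds should be shorter than carbon-carbon bonds.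

Then the calculation, starting with geometry. The bond that opens is C1-C6, and the calculation gives C1-C6 measuring 1.51 Å at the reactant end of the path and C1-C6 measuring 2.09 Å at the transition state. On this length, the forecast of 2.15 Å for C1-C6 is 0.06 Å longer than the calculated value and counts as a hit. For the bond that closes, the calculation gives C6-O9 measuring 1.67 Å and C6-O9 measuring 1.38 Å at the product end of the path. On this length, the blind forecast of 1.95 Å for C6-O9 at the transition state is 0.28 Å longer than the calculated value.

How far have the two bonds come at the saddle point? A word on definitions is needed here: the charges are IAO charges and the bond orders are of Wiberg's kind, in the IAO basis, at B3LYP-D3(BJ)/def2-SVP. By that count, C6-O9 stands at 57% of its change in bond order at the transition state, and C1-C6 stands at 61% of its change in bond order. On the position of the saddle point along the path, the blind forecast that the transition state would be central holds: the transition state is central.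

The student's main question was the height. As a convention, what follows is electronic energy at ωB97M-V/def2-TZVP on geometries from B3LYP-D3(BJ)/def2-SVP in the gas phase wherever nothing else is named, with each barrier counted from the minimum at the reactant end of the path. The calculation gives a barrier in electronic energy above the minimum at the reactant end of the path at ωB97M-V/def2-TZVP//B3LYP-D3(BJ)/def2-SVP in the gas phase that comes to 79.4 kcal/mol. On the barrier, the blind forecast of 46.0 kcal/mol for the barrier in electronic energy above the minimum at the reactant end of the path at ωB97M-V/def2-TZVP//B3LYP-D3(BJ)/def2-SVP in the gas phase lies 33.4 kcal/mol under the calculated value.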